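`N#C[CH2:9]/[CH:3]=[CH:2]\[CH:1]=[CH2:4]`

Study notes, a hydrogen shift along a chain with a cyano group on one end. Start with the groups. In the reactant the cyano group sits on C9, a methylene carbon that carries H9 and one further hydrogen. C9 is bonded to C3, and C3 carries a double bond to C2. A single bond joins C2 to C1, and C1 is doubly bonded to C4, a terminal methylene carbon with no substituent. So the chain runs over five carbons, C9, C3, C2, C1 and C4, with a saturated carbon at one end and a vinyl end at the other. C9 and C1 are drawn cis on the double bond between C3 and C2. Drawn with labels, the reaction is `N#C[CH2:9]/[CH:3]=[CH:2]\[CH:1]=[CH2:4]>>N#C/[CH:9]=[CH:3]\[CH:2]=[CH:1]/[CH3:4]`.

Now compare the two sides atom by atom. The cyano group stays on C9 and the carbon skeleton stays whole. H9 changes partner: it leaves C9 and ends up on C4. C4 now carries three hydrogens, so it is a methyl group, and C9 keeps one hydrogen beside the cyano group. The two double bonds each shift by one position along the chain: the reactant has them at C3-C2 and C1-C4, the product at C9-C3 and C2-C1. Both double bonds of the product are drawn cis. One bond to hydrogen breaks, one forms, and the four carbon-carbon bonds between C9 and C4 all change order. How high is the pass for this transfer?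

No structure was relaxed in a solvent: each number there rests on single points at the gas-phase geometries and is set against the gas phase; energies are electronic, at B3LYP-D3(BJ)/def2-SVP, the barrier counted from the minimum at the reactant end of the path; 0.5 kcal/mol or less counts as about the same. The calculation finds a barrier of 30.6 kcal/mol in the gas phase for this hydrogen transfer. In the conductor-like model acetonitrile raises the barrier by 0.2 kcal/mol and toluene raises it by 0.1 kcal/mol: both count as about the same as in the gas phase. In SMD acetonitrile raises the barrier by 0.3 kcal/mol and toluene leaves it unchanged to the tenth of a kcal/mol: both count as about the same as in the gas phase. Which of the two continuum models is used, the conductor-like one or SMD, moves the barrier by no more than 0.5 kcal/mol for either solvent. By charge is meant the IAO charge. The named atoms are C9, the carbon with the cyano group, the migrating hydrogen H9, the chain carbons C3, C2 and C1, and the terminal carbon C4; at them H9-C9 breaks, H9-C4 forms, C9-C3 rises to a double bond, C2-C1 rises to a double bond, C3-C2 drops to a single bond and C1-C4 drops to a single bond. At the transition state the named atoms bear about as much charge, signs aside, as at the reactant end of the path. In every 100 steps computed alike whose named atoms bear about as much charge, signs aside, at the transition state, acetonitrile in the conductor-like model lowers the barrier in 48, raises it in 17 and leaves it about the same in 35: this step belongs to the 35 with about the same barrier; in SMD acetonitrile leaves this step's barrier about the same.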